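Let us read the two drawings on the board, `[H]/N=[C:6](\N)[O:4]O` and `C[CH:7]=[CH2:2]`. C6 carries an imino nitrogen, an amino nitrogen and O4, and O4 is bonded on its other side to a hydroxyl oxygen. In propene, C7 bears the methyl group and C2 is the terminal methylene carbon. We set the product `[H]/N=[C:6](\N)[C@@H:7](C)[CH2:2][O:4]O` beside them. C7-C6 forms, C2-O4 forms, C6-O4 breaks, and C7-C2 drops to a single bond. The four reacting atoms make a ring of four atoms at the saddle point.

What would one expect from the structures alone? The forecaster reasoned that a four-centred arrangement of this kind should be costly, so it expected a large barrier. It thought that the two nitrogens on C6 could stabilise positive charge there as the carbon-oxygen bond loosens. It reasoned that the methyl group should make C7 the alkene carbon best able to bear positive charge. The forecaster concluded that C7-C6 would close between two centres of cationic character, so this bond was expected to be long and only beginning. C6-O4 was expected to be strongly stretched and further along than C7-C6 at the saddle point. The forecaster argued that this stretching would go uncompensated by the new carbon-carbon bond, and that this should make the barrier steep.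

The RGD1 data set gives the saddle point and the energies: electronic energies at B3LYP-D3/TZVP in the gas phase, each side as the set optimised it, each molecule on its own. Ours, on the set's geometries, are the bond orders (Wiberg, IAO basis) and the IAO charges, at B3LYP-D3(BJ)/def2-SVP. The set assigned the saddle point to this reaction with a trained classifier, and it reports no path followed from it at a DFT level.

We take the geometry of the four-membered ring next. The optimised saddle point has 1.99 Å for C7-C6 and 1.86 Å for C2-O4 and 1.61 Å for C6-O4 at the transition state. For the new carbon-carbon contact, the forecast of 2.30 Å for C7-C6 was 0.31 Å too long. The forecast of 2.05 Å for C6-O4 was 0.44 Å too long.

How far has each bond come in bond order? On the two forming bonds: C7-C6 has made 45% of its change in bond order, and C2-O4 has made 46% of its change in bond order. For the breaking bond, C6-O4 has made 38% of its change in bond order. The alkene bond shows a bond order of 1.31 for C7-C2. As to the breaking bond against the carbon-carbon bond: the blind forecast that C6-O4 would be further along than C7-C6 at the transition state has the numbers leaning against it: they put C7-C6 ahead, though not by enough on every measure for a firm call. On where the saddle point stands between the two sides, the transition state is central.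

Now the energies. How high is the climb? The data set has a barrier above the separate reactants that comes to 51.9 kcal/mol. The blind forecast of 45.0 kcal/mol for the barrier was 6.9 kcal/mol too low. Next comes a reaction energy that comes to -23.7 kcal/mol. For the way back there is a 75.6 kcal/mol reverse barrier above the product. A second calculation, at the more reliable ωB97M-V/def2-TZVP//B3LYP-D3(BJ)/def2-SVP and with each molecule at its lowest located minimum, gives this step a forward barrier of 62.6 kcal/mol.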